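Bonds to track in `CCO[C:2]1=[N:8][C@H:1](C)[CH2:9]1>>CCO[C:2](/[N:8]=[CH:1]/C)=[CH2:9]`: C9-C1 is the one bond that breaks, and none forms outright. Then the rest of the bookkeeping: C9-C2 rises to a double bond, N8-C1 rises to a double bond, and C2-N8 drops to a single bond. As drawn, from left to right, this step is a four-electron ring opening of a 1-azetine.

Now the substituents, read off the drawing. The reactant `CCO[C:2]1=[N:8][C@H:1](C)[CH2:9]1` is a four-membered ring. The ethoxy group sits on C2, the methyl group sits on C1, and C9 is a bare methylene. The ethoxy carbon, then, is the atom that ends up bonded to both oxygen and nitrogen and carrying the new methylene end.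

Open questions for myself: how stretched is C9-C1 at the saddle point? How far have the four bond orders moved by then? What charge do the two ends of the breaking bond carry? How high is the climb, and where does the step end?

Start with the breaking bond, where the optimised path has C9-C1 at 1.57 Å at the reactant end of the path and C9-C1 at 2.17 Å at the transition state. The charges are IAO charges and the bond orders are of Wiberg's kind, in the IAO basis, at B3LYP-D3(BJ)/def2-SVP. The saddle point shows a C9-C1 bond order of 0.55 at the transition state and a C9-C2 bond order of 1.29. The other pair of ring bonds there comes to an N8-C1 bond order of 1.32 and a C2-N8 bond order of 1.45. C9-C1 stands at 48% of its change in bond order. Overall, the transition state is central, and the path has a single stage.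

On to the two ends of the breaking bond. The methylene end has -0.30 e on C9 at the reactant end of the path and -0.40 e on C9 at the transition state. The other end has 0.04 e on C1 at the reactant end of the path and 0.08 e on C1 at the transition state.

Next, the height of the climb. The level is PBE0-D3(BJ)/def2-TZVP//B3LYP-D3(BJ)/def2-SVP in the gas phase and the energies are given in electronic energy, unless something else is named; a barrier is counted from the reactant at its lowest located minimum. With the saddle point and the minima on both sides kept as optimised at B3LYP-D3(BJ)/def2-SVP, the barrier in electronic energy above the reactant at its lowest located minimum in the gas phase comes to 33.7 kcal/mol at B3LYP-D3(BJ)/def2-SVP, 37.5 kcal/mol at M06-2X/6-311+G(d,p), 39.0 kcal/mol at M06-2X/6-31G(d), 38.6 kcal/mol at ωB97X-D/6-311+G(d,p) and 36.1 kcal/mol at PBE0-D3(BJ)/def2-TZVP.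

What does a continuum around the molecule do to that? Going from the gas phase to the SMD (solvation model based on density) continuum model of acetonitrile at B3LYP-D3(BJ)/def2-SVP, in electronic energy, raises the barrier, counted from the reactant at its lowest located minimum, by 1.2 kcal/mol.

Where does the step end? The ring-opened side comes out with a reaction energy of 3.7 kcal/mol in electronic energy between the separate, relaxed molecules of the two sides at PBE0-D3(BJ)/def2-TZVP//B3LYP-D3(BJ)/def2-SVP in the gas phase.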